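The forecaster had the structures, the list of bonds that change, the level, the medium and the question. It could see no computed number at all. I start where it started, with the drawing.

Here is the reaction: `C[NH:9][NH:4][N:6](C)[OH:5]>>C[NH:9][N:6](C)[NH:4][OH:5]`. I read the reactant along its chain. A methyl group sits on N9, and N9 is bonded to N4. N4 is bonded to N6, and N6 carries a second methyl group and the hydroxyl oxygen O5. In the product, N9 is bonded to N6 and O5 is bonded to N4. The bond between N4 and N6 stays. So N6-N9 forms and N4-O5 forms. N4-N9 breaks and N6-O5 breaks. That makes two bonds formed and two broken. Both ends are chains of three nitrogens ending in a hydroxyl oxygen. Each end has the same two methyl groups.

Now the forecaster's reasoning, in brief. It pictured N9 and O5 migrating in opposite directions across the bond between N4 and N6. It thought that both groups would bridge that bond at once. It reasoned that the barrier would be the price of stretching two bonds at once. That price would include forcing nitrogens and oxygen into close contact. It judged that no alternative pathway would lower the price.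

The forecaster reasoned that reactant and product would be near twins. It concluded that the swap should be close to thermoneutral and symmetric in character. A swap of that kind should pass through a central transition state, with N9 roughly equidistant from N4 and N6. The forecaster expected N4-N9 to be slightly longer than N6-N9 there, with each stretched from a normal single bond.

Now I turn to the calculation. The height comes first, and one convention goes ahead of any energy: barriers are counted from the minimum at the reactant end of the path; unless something else is named they are given in electronic energy, in the gas phase, at ωB97M-V/def2-TZVP//B3LYP-D3(BJ)/def2-SVP. I ask how high the climb is. On the geometries optimised at B3LYP-D3(BJ)/def2-SVP, the saddle point's and those of the minima on both sides, the barrier in electronic energy above the minimum at the reactant end of the path in the gas phase comes to 83.1 kcal/mol at B3LYP-D3(BJ)/def2-SVP, 89.6 kcal/mol at M06-2X/def2-TZVP and 85.8 kcal/mol at ωB97M-V/def2-TZVP. The blind forecast of 50.0 kcal/mol for the barrier in electronic energy above the minimum at the reactant end of the path at ωB97M-V/def2-TZVP//B3LYP-D3(BJ)/def2-SVP in the gas phase lies 35.8 kcal/mol under the calculated value.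

I move to the geometry. The reacting atoms form a ring of four atoms at the transition state. I take the bonds one at a time.

Start with the bond that forms on N6. Its target is N6-N9 at 1.40 Å at the product end of the path. The optimised structure has N6-N9 at 1.74 Å at the transition state. The forecast of 1.88 Å for N6-N9 is 0.14 Å longer than the calculated value and counts as a hit.

Now the bond that breaks on N4. Its starting value is N4-N9 at 1.40 Å at the reactant end of the path. The computed structure holds N4-N9 at 1.70 Å at the transition state. The forecast of 1.92 Å for N4-N9 is 0.22 Å longer than the calculated value.

That leaves the two bonds of the oxygen. Its old bond starts from N6-O5 at 1.42 Å at the reactant end of the path, and its new one ends at N4-O5 at 1.42 Å at the product end of the path. Between those ends stands the saddle geometry, with N6-O5 at 2.09 Å at the transition state and N4-O5 at 2.05 Å.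

Lengths give one view. A second view needs a definition: by bond order is meant the Wiberg bond order in the IAO basis, by charge the IAO charge, at B3LYP-D3(BJ)/def2-SVP. I compare the two forming bonds. The bond order of N6-N9 at the transition state, 0.60, is larger than that of N4-O5, 0.28. Then the two breaking bonds. The bond order of N6-O5 at the transition state, 0.27, is smaller than that of N4-N9, 0.64.

I check the charge on the migrating oxygen. O5 carries -0.46 e on O5 at the reactant end of the path and -0.76 e on O5 at the transition state.

How far has each bond come? The nitrogen pair goes first: N6-N9 has covered 57% of the way to its product bond order, and N4-N9 has covered 39% of the way to its product bond order. For the oxygen pair, N6-O5 has covered 76% of the way to its product bond order, and N4-O5 has covered 25% of the way to its product bond order. Along the path N6-O5 changes before N4-O5. The four forming and breaking bonds have made 49% of their change in bond order on average at the transition state. Beside that average stands a synchronicity of 0.77 at the transition state. The path has a single stage. The blind forecast that the transition state would be central holds: the transition state is central.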